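What could the forecaster see? It had the structures, the bonds that change, the level, the medium and the question. It had no number from the calculation. So I start with the drawing, as it did. Here is the step as drawn: `N#CC[N:4]=[N+:7]=[N-:1].C[C:2]#[C:5]c1ccccc1F>>C[c:2]1[n:1][n:7][n:4](CC#N)[c:5]1-c1ccccc1F`. As drawn, from left to right, this step is a 1,3-dipolar cycloaddition of an azide to an alkyne. Partner A is `N#CC[N:4]=[N+:7]=[N-:1]`, which bears N1, N4 and N7, and partner B is `C[C:2]#[C:5]c1ccccc1F`, which bears C2 and C5.

I read the drawing atom by atom. N4 carries the cyanomethyl group. N1 is the terminal nitrogen of the azide, and N7 stands between N1 and N4. C5 carries the aryl ring, with its fluorine ortho to the alkyne. C2 carries the methyl group. Two bonds form: N4-C5 and N1-C2. The product ring has five atoms, three nitrogens side by side and two carbons. The cyano group and the fluorine stay untouched.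

Now the forecaster's reasoning, one step at a time. The forecaster reasoned that the cyanomethyl group would draw electron density from the azide. That should make the azide somewhat more reactive toward the aryl alkyne. The forecaster thought that the ortho fluorine would get in the way near N4-C5. It judged that an alkyne with two substituents would be harder to reach than a terminal one. The forecaster concluded that these effects would leave the barrier slightly raised.

Then the bond lengths. The forecaster reasoned that N1-C2 should be the shorter and more advanced bond. The aryl group on C5 was thought to stabilise the lagging end. N4-C5 was expected to be the longer bond, with the aryl ring and its fluorine in the way. Last came the overall look of the saddle point. The forecaster pictured both bonds still stretched well beyond their final lengths. It reasoned that the reactants would already be distorted toward the ring. It concluded that the transition state would be central.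

Now I leave the forecast and open the calculation. The path runs in one stage. The saddle point on that path has a single imaginary frequency of 417i cm-1.

How high is the climb? Unless something else is named, an energy here is an enthalpy at ωB97M-V/def2-TZVP on geometries from B3LYP-D3(BJ)/def2-SVP in the gas phase and a barrier is counted from the separated molecules. I take a first look with a 12.8 kcal/mol barrier in electronic energy above the separated molecules at B3LYP-D3(BJ)/def2-SVP in the gas phase. For the enthalpy, the calculation arrives at an 18.8 kcal/mol barrier in enthalpy above the separated molecules at ωB97M-V/def2-TZVP//B3LYP-D3(BJ)/def2-SVP in the gas phase. The blind forecast of 26.0 kcal/mol for the barrier in enthalpy above the separated molecules at ωB97M-V/def2-TZVP//B3LYP-D3(BJ)/def2-SVP in the gas phase proved 7.2 kcal/mol too high.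

What goes into the climb? I split it by partner. The electronic distortion energy of partner B at B3LYP-D3(BJ)/def2-SVP in the gas phase, 9.2 kcal/mol, is smaller than that of partner A, 20.2 kcal/mol. Next comes an electronic interaction energy of -16.7 kcal/mol between the two distorted partners at the transition state at B3LYP-D3(BJ)/def2-SVP in the gas phase. And what lies at the far end of the path? The step comes out with a -70.2 kcal/mol reaction energy in enthalpy between the separate, relaxed molecules of the two sides at ωB97M-V/def2-TZVP//B3LYP-D3(BJ)/def2-SVP in the gas phase.

Now I turn to geometry, one forming bond at a time. I begin with the bond to the carbon that carries the methyl group. The optimised structure has N1-C2 at 2.14 Å at the transition state. The forecast of 2.20 Å for N1-C2 proved 0.06 Å too long, which counts as a hit. Next I look at the bond to the carbon that carries the aryl ring. Here the same structure has N4-C5 at 2.25 Å. The forecast of 2.32 Å for N4-C5 proved 0.07 Å too long, which counts as a hit. For scale, I look along the path to N1-C2 at 1.37 Å at the product end of the path and N4-C5 at 1.37 Å.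

Lengths alone leave me short of a measure of bonding, so I commit to bond orders. The bond orders are of Wiberg's kind, in the IAO basis and the charges are IAO charges, at B3LYP-D3(BJ)/def2-SVP. The two forming bonds show an N1-C2 bond order of 0.32 at the transition state and an N4-C5 bond order of 0.23. The drawn multiple bonds show an N7-N1 bond order of 2.13 and a C5-C2 bond order of 2.42. I also note a synchronicity of 0.90 at the transition state.

One question remains: where does the saddle point sit between the two ends? N1-C2 has covered 24% of the way to its product bond order at the transition state. N4-C5 has covered 19% of the way to its product bond order. The two forming bonds have made 22% of their change in bond order on average. The blind forecast that the transition state would be central does not hold: the saddle point is early.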